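`N#C[C:3]#[N+:5][O-:6].CO[C:7]1=[CH:8]CCCC1=O`

In the transition state of this step a ring of five atoms carries the bond changes: C3, N5 and O6 from one molecule, C7 and C8 from the other. One molecule is the nitrile oxide `N#C[C:3]#[N+:5][O-:6]`. Its reacting chain runs from C3 through N5 to O6: C3 is triply bonded to N5, N5 bears a formal positive charge, and the terminal O6 bears a formal negative charge. The one substituent on C3 is the cyano group, whose own carbon and nitrogen take no part in the bond changes. The other molecule is the cyclic enone `CO[C:7]1=[CH:8]CCCC1=O`, a six-membered carbocycle with a ketone carbonyl, a carbon-carbon double bond and three methylene groups. C7 and C8 are the two ends of that double bond. C7 carries a methoxy group and is bonded directly to the carbonyl carbon; C8 carries one hydrogen and is bonded to a methylene group of the ring.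

The whole change is `N#C[C:3]#[N+:5][O-:6].CO[C:7]1=[CH:8]CCCC1=O>>CO[C@:7]12C(=O)CCC[C@H:8]1[C:3](C#N)=[N:5][O:6]2`. C3-C8 forms at one end of the double bond and O6-C7 forms at the other, in the same step. C3-N5 drops to a double bond, and C8-C7 drops to a single bond. O6 remains attached to N5, and neither atom bears a formal charge in the product `CO[C@:7]12C(=O)CCC[C@H:8]1[C:3](C#N)=[N:5][O:6]2`. This product holds two rings that share one bond. One is a new five-membered ring of one oxygen, one nitrogen and three carbons; the other is the six-membered ketone ring of the enone. C7 and C8 are the shared atoms, and both are stereocentres as drawn. The methoxy group stays on C7, which now also holds O6, the carbonyl carbon and C8. The hydrogen stays on C8, which now also holds C3. The cyano group stays on C3, and the ketone carbonyl stands next to C7, outside the new ring.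

51 reactions that we have computed ourselves make up a card of this reaction's class: each, as drawn, a 1,3-dipolar cycloaddition of a nitrile oxide to an alkene, each with a path that joins its two ends; all of them pair a nitrile oxide with a cyclic enone, and vary in the group on the nitrile oxide's carbon and in the group on the double-bond carbon beside the carbonyl carbon of the cyclohexenone. Energies are electronic energies at ωB97M-V/def2-TZVP//B3LYP-D3(BJ)/def2-SVP in the gas phase; a barrier counts from the separated molecules. On the card the middle eight tenths of the barriers run from 8.6 kcal/mol to 14.5 kcal/mol, around a median of 12.2 kcal/mol. The card's test on itself: each member is left out in turn and given the median of the others; the mean absolute error is 2.0 kcal/mol, and 57% of the estimates lie within two kcal/mol. This reaction's own estimate, made without it, is 12.2 kcal/mol. Its calculated barrier is 9.8 kcal/mol. Against the card's middle eight tenths this barrier lies inside the span. The estimate came out 2.4 kcal/mol too high, a miss about as large as the card's mean error of 2.0 kcal/mol. At the saddle point, for C3-C8 eight of ten of the card's reactions have 2.12 Å to 2.28 Å, the card estimates 2.21 Å, and the calculation gives 2.26 Å; for O6-C7 eight of ten of the card's reactions have 2.20 Å to 2.56 Å, the card estimates 2.31 Å, and the calculation gives 2.67 Å. By how far its bonds have changed, this is an early transition state.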